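`FC(F)[C:4]([CH:8]=[C:3]=[O:6])=[O:1].FC(F)(F)/[N:10]=[CH:2]/c1ccccc1`

Bonds to be made, bonds to be broken: the labels O1, C2, C3, C4, C8 and N10 mark them in `FC(F)[C:4]([CH:8]=[C:3]=[O:6])=[O:1].FC(F)(F)/[N:10]=[CH:2]/c1ccccc1>>FC(F)[C:4]1=[CH:8][C:3](=[O:6])[N:10](C(F)(F)F)[C@H:2](c2ccccc2)[O:1]1`. The step drawn here, read from left to right, is a [4+2] cycloaddition of an alpha-oxoketene with an imine to a 2,3-dihydro-1,3-oxazin-4-one.

The left side holds two molecules. One is the alpha-oxoketene. Its C4 is a ketone carbon, double-bonded to O1, and carries a difluoromethyl group and C8. C8 bears one hydrogen and is double-bonded to C3, and C3 is double-bonded to O6, which gives the ketene end of the chain. The other molecule is the imine. Its N10 carries a trifluoromethyl group and is double-bonded to C2, and C2 bears one hydrogen and a phenyl group.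

Two bonds form, and each joins one molecule to the other. O1-C2 is a new bond from the ketone oxygen to the imine carbon. C3-N10 is a new bond from the ketene carbon to the imine nitrogen. No atom leaves its partner; what goes is one bond out of each of three double bonds. O1-C4 drops to a single bond, C2-N10 drops to a single bond, and C8-C3 drops to a single bond. C4-C8 rises to a double bond.

The right side is a single molecule, with a six-membered ring of four carbons, one oxygen and one nitrogen. C3 is now the carbonyl carbon of an amide, with N10 as its nitrogen. C4 bears the difluoromethyl group and is bonded to the ring oxygen O1. C2 is now a stereocentre, bearing hydrogen, the phenyl group, O1 and N10.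

One set of geometries, optimised at B3LYP-D3(BJ)/def2-SVP, serves both levels; the energies are electronic, in the gas phase; a reaction energy is the difference between the separate, relaxed molecules of the two sides. For this step the calculation gives a reaction energy of -31.5 kcal/mol at B3LYP-D3(BJ)/def2-SVP and of -28.2 kcal/mol at ωB97M-V/def2-TZVP: a shift of +3.3 kcal/mol. Over 40 counted steps of this class, the same change of level shifts the reaction energy by +5.5 kcal/mol in the median, by +2.3 kcal/mol to +6.3 kcal/mol in eight of ten; this step is among those counted and lies inside that span. For a further step of this class, add 5.5 kcal/mol to its reaction energy at B3LYP-D3(BJ)/def2-SVP to estimate the one at ωB97M-V/def2-TZVP, allowing 3.2 kcal/mol, as far as that span reaches from the median; what the margin covers is the shift's spread among the counted steps, not the error of either level. Worked on this step, -31.5 kcal/mol plus 5.5 kcal/mol makes -26.0 kcal/mol; the calculation at ωB97M-V/def2-TZVP has -28.2 kcal/mol, a gap of 2.2 kcal/mol, inside the margin.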